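Look at the board with me: `C[C@:4]12[C@H](C(N)=O)C[C@H:5]([N:9]=[N:8]1)[N:2]=[N:6]2>>C[C:4]1=[N:8][N:9]=[CH:5]C[C@H]1C(N)=O.[N:2]#[N:6]`. The forecaster reasoned that a cage with two nitrogen bridges should trade one of them for free dinitrogen and a conjugated ring, and that this trade should release a great deal of energy. As drawn, from left to right, this step is a retro-Diels-Alder loss of dinitrogen from the bicyclic adduct of an azine and an alkene.

What can you read off the drawing? C4 carries the methyl group, C5 carries one hydrogen, and these two carbons are bridged by N6 and N2 on one side and by N8 and N9 on another. The third bridge is a pair of carbons: a methylene joined to C5, and a carbon bearing the carboxamide group joined to C4. C4-N6 and N2-C5 break. C4-N8 and C5-N9 rise to double bonds, N9-N8 drops to a single bond, and N2 and N6 leave as `N#N`. What stays behind is the six-membered ring of `CC1=NN=CC[C@H]1C(N)=O`.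

Which of the two breaking bonds should stretch further? The forecaster argued that the fully substituted C4 should hold its bond to N6 more weakly than C5 would hold its bond to N2. The forecaster expected C4-N6 to be the longer of the two at the transition state, with both stretching at once.

And where on the path should that point sit? The forecaster judged that the transition state should be central, roughly midway between the two ends.

How high should the pass be? The forecaster reasoned that losing nitrogen from such a cage should take energy, but that the conjugation developing along the way should lower that cost.

Now to the calculation, bond by bond. Begin at the methyl-bearing carbon, where you find C4-N6 measuring 1.49 Å at the reactant end of the path and C4-N6 measuring 1.83 Å at the transition state. The forecast of 2.05 Å for C4-N6 came out 0.22 Å too long.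

Turn to the other breaking bond. The optimised structures have N2-C5 measuring 1.48 Å at the reactant end of the path and N2-C5 measuring 1.80 Å at the transition state. The forecast of 1.92 Å for N2-C5 came out 0.12 Å too long, which counts as a hit.

How far have the bonds come? By bond order is meant the Wiberg bond order in the IAO basis, by charge the IAO charge, at B3LYP-D3(BJ)/def2-SVP. The two breaking bonds show a C4-N6 bond order of 0.54 at the transition state and an N2-C5 bond order of 0.57. In the bridge that stays, the calculation has a C4-N8 bond order of 1.26, a C5-N9 bond order of 1.29 and an N9-N8 bond order of 1.52. The departing pair of nitrogens shows an N6-N2 bond order of 2.35.

And the charges? Set side by side, the first bridgehead has a charge of 0.15 e on C4 at the reactant end of the path and a charge of 0.16 e on C4 at the transition state. Its nitrogen partner has a charge of -0.11 e on N6 at the reactant end of the path and a charge of -0.05 e on N6 at the transition state. At the other end of the departing pair you read a charge of -0.11 e on N2 at the reactant end of the path and a charge of -0.04 e on N2 at the transition state. The second bridgehead has a charge of 0.02 e on C5 at the reactant end of the path and a charge of 0.02 e on C5 at the transition state.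

Now put the bond orders on a scale. C4-N6 has covered 43% of the way to its product bond order, and N2-C5 has covered 41% of the way to its product bond order. On average the two breaking bonds stand at 42% of their change in bond order. At the transition state, C4-N6 and N2-C5 are about equally far along, with a synchronicity of 0.98 at the transition state. Along the path the bonds change in one stage, and along the path C4-N6 and N2-C5 change together. On the question of position, the blind forecast that the transition state would be central holds: the transition state is central.

What remains is the energy. What follows is electronic energy at ωB97M-V/def2-TZVP on geometries from B3LYP-D3(BJ)/def2-SVP in the gas phase wherever nothing else is named, with each barrier counted from the minimum at the reactant end of the path. Start with the overall balance, which the calculation puts at a reaction energy in electronic energy between the minima at the two ends of the path at ωB97M-V/def2-TZVP//B3LYP-D3(BJ)/def2-SVP in the gas phase that comes to -38.6 kcal/mol. Then comes the height of the pass, a barrier of 11.7 kcal/mol in electronic energy above the minimum at the reactant end of the path at ωB97M-V/def2-TZVP//B3LYP-D3(BJ)/def2-SVP in the gas phase. The blind forecast of 28.0 kcal/mol for the barrier in electronic energy above the minimum at the reactant end of the path at ωB97M-V/def2-TZVP//B3LYP-D3(BJ)/def2-SVP in the gas phase came out 16.3 kcal/mol too high.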